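In the diene `C/[CH:2]=[CH:5]/[CH2:8][CH2:9]/[CH:3]=[CH:7]/c1cc(F)cc(F)c1` one carbon-carbon bond has to be made and one has to be broken: C2-C7 forms and C8-C9 breaks. The whole change is drawn as `C/[CH:2]=[CH:5]/[CH2:8][CH2:9]/[CH:3]=[CH:7]/c1cc(F)cc(F)c1>>C[C@@H:2]([CH:5]=[CH2:8])[C@H:7](c1cc(F)cc(F)c1)[CH:3]=[CH2:9]`. Reading the labels, C2 carries the methyl group, C7 carries the difluorophenyl ring, and C8 and C9 are the two methylene carbons that link the alkene units. C5 stands between C2 and C8, and C3 stands between C7 and C9, so the atoms C2, C5, C8, C9, C3 and C7 make up the ring of six in which the bonds change. The double bonds shift as well. C5-C8 rises to a double bond and C2-C5 drops to a single bond. On the other side, C9-C3 rises to a double bond and C3-C7 drops to a single bond. The product has a vinyl group on C2 along with the methyl group, and a vinyl group on C7 along with the ring.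

Both paths start from the same reactant and make and break the same bonds. They go by two names. On the boat path the six atoms of that ring lie, at the saddle point, roughly as in the boat form of cyclohexane, and the product is `[CH2:8]=[CH:5][C@H:2](C)[C@@H:7]([CH:3]=[CH2:9])c1cc(F)cc(F)c1`. On the chair path they lie roughly as in the chair form, and the product is `[CH2:8]=[CH:5][C@@H:2](C)[C@@H:7]([CH:3]=[CH2:9])c1cc(F)cc(F)c1`. As drawn, these two products differ in the configuration at C2.

Three questions are open. What separates the two saddle points in the lengths of C2-C7 and C8-C9? How high is the barrier on each path? And does anything in the geometry of the saddle points go along with those barriers? Bond orders are Wiberg bond orders in the IAO basis and charges are IAO charges, at B3LYP-D3(BJ)/def2-SVP.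

The optimised boat structure has C2-C7 at 2.34 Å and C8-C9 at 2.43 Å at the boat transition state. Which of these two bonds has come further there? C8-C9 is further along than C2-C7 at the boat transition state. The optimised chair structure has C2-C7 at 2.17 Å and C8-C9 at 2.26 Å at the chair transition state. Within that structure, C8-C9 at the chair transition state, 2.26 Å, is longer than C2-C7, 2.17 Å. Where does each saddle point stand on the way from reactant to product? The transition state is central in both paths.

How high do the two saddle points lie? Unless the sentence names something else, read every energy as electronic energy at ωB97M-V/def2-TZVP on geometries from B3LYP-D3(BJ)/def2-SVP in the gas phase and every barrier as measured from the reactant at its lowest located minimum. Read that way, from the chair path to the boat path the barrier in electronic energy above the reactant at its lowest located minimum at ωB97M-V/def2-TZVP//B3LYP-D3(BJ)/def2-SVP in the gas phase goes up by 8.1 kcal/mol, from 39.2 kcal/mol to 47.3 kcal/mol. With these two barriers in hand, the chair path is favoured over the boat path, of the paths computed. A second pair of barriers comes from the calculation as well: the barrier in electronic energy above the reactant at its lowest located minimum at B3LYP-D3(BJ)/def2-SVP in the gas phase on the boat path, 39.3 kcal/mol, is higher than that on the chair path, 33.7 kcal/mol. And the two products? The reaction energy in electronic energy between the reactant and the product, each at its lowest located minimum at ωB97M-V/def2-TZVP//B3LYP-D3(BJ)/def2-SVP in the gas phase on the chair path, 5.1 kcal/mol, and that on the boat path, 4.8 kcal/mol, are about the same.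

Now the two saddle points side by side. For the new bond, C2-C7 at the boat transition state, 2.34 Å, is longer than that bond at the chair transition state, 2.17 Å. C8-C9 at the boat transition state, 2.43 Å, is longer than that bond at the chair transition state, 2.26 Å. On the four carbons at the ends of these bonds, the two paths are about the same in the charge on C2, the charge on C8, the charge on C9 and the charge on C7, all at the transition state. Does the barrier go along with the C2-C7 distance at the transition state? In this pair the lower barrier in electronic energy above the reactant at its lowest located minimum at ωB97M-V/def2-TZVP//B3LYP-D3(BJ)/def2-SVP in the gas phase goes with the shorter C2-C7 distance at the transition state.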